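`N#CC[C:3]#[CH:8].C[BH:6]C`

On the left of the step, C3 and C8 are the two ends of a carbon-carbon triple bond. C3 carries a methylene group that ends in a cyano group, and C8 carries one hydrogen. In the second molecule, B6 bears two methyl groups and H6: `N#CC[C:3]#[CH:8].C[BH:6]C>>C[B:6](C)[C:3](CC#N)=[CH2:8]`.

The step drawn here, read from left to right, is a hydroboration of an alkyne by a free monomeric borane, boron and hydrogen adding to one side over four centres.

Which molecules stand on each side? The left side holds the alkyne `C#CCC#N` and the borane `CBC`. The right side holds one molecule, `C=C(CC#N)B(C)C`, an alkene with the dimethylboron unit on one of its carbons.

Which bonds are new, and which are gone? C3-B6 is a new bond at the substituted alkyne carbon. C8-H6 is a new bond at the terminal alkyne carbon, and C8 becomes a methylene end with two hydrogens. B6-H6 is lost. C3-C8, drawn triple on the left, is drawn double on the right.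

In this class two molecules become one; a single level serves throughout, B3LYP-D3(BJ)/def2-SVP in the gas phase, for geometries and harmonic frequencies too; for both reaction energies the reactant side's energy is taken off the product side's: a difference between the separate, relaxed molecules of the two sides.

This step's reaction energy is -56.9 kcal/mol in electronic energy and -52.4 kcal/mol with zero-point energy: a correction of +4.5 kcal/mol.

The correction is a change in zero-point energy, the energy that every vibration keeps even at absolute zero: one molecule made from two has more vibrations than the two had together.

For the 22,029 computed steps of whatever class in which two molecules become one, the largest with 28 non-hydrogen atoms, the median correction is +4.5 kcal/mol, four in five from +3.4 kcal/mol to +5.6 kcal/mol; so a step of no known class is estimated by its electronic reaction energy plus 4.5 kcal/mol, with 1.1 kcal/mol as the margin. That count is mostly of cycloadditions, though, and a whole class of any kind can lie outside its margin.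

In this class by itself 104 steps are counted: a median correction of +4.4 kcal/mol, with four in five from +3.8 kcal/mol to +4.6 kcal/mol; this step's own correction lies inside that range.

The finer rule puts the reaction energy with zero-point energy of a further step of the class at its electronic reaction energy plus 4.4 kcal/mol, margin 0.6 kcal/mol, as far as that range reaches from the median; a margin here is on the correction alone, not on the reaction energy's own accuracy.

On this step the rule by the count of molecules gives -52.4 kcal/mol, which is the computed value to the tenth.

With the class's median instead, -56.9 kcal/mol plus 4.4 kcal/mol makes -52.5 kcal/mol, 0.1 kcal/mol away from the computed -52.4 kcal/mol, inside the class's margin of 0.6 kcal/mol; here the coarser rule comes nearer.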